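Start with the groups that the drawing puts on the reacting atoms of `C[CH:6]=[N+:7]=[N-:5].COB(OC)[C:3]#[CH:8]>>COB(OC)[C:3]1=[CH:8][C@H:6](C)[N:7]=[N:5]1`.

What does the left partner carry? This partner is diazoethane, `C[CH:6]=[N+:7]=[N-:5]`. Its carbon C6 bears one methyl group and one hydrogen and is doubly bonded to N7. N7 bears the formal positive charge, and the terminal atom N5 bears the formal negative charge and carries no group.

What does the right partner carry? This partner is a terminal alkyne, `COB(OC)[C:3]#[CH:8]`. C3 bears a boron atom, and that boron holds two methoxy groups. C8, the other end of the triple bond, bears one hydrogen. The boron atom is thus the group on C3, and its two oxygen atoms stand one bond further out.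

What kind of step joins these two molecules?

As drawn, from left to right, this step is a 1,3-dipolar cycloaddition of a diazo compound to an alkyne.

Which new bonds does the step make? Two bonds form: C6-C8 and N5-C3. C6 joins the hydrogen-bearing carbon of the alkyne, and N5 joins the boron-bearing carbon. No bond breaks as drawn.

What becomes of the bonds already there? C6-N7 drops to a single bond. C8-C3, a triple bond in the alkyne, stands as a double bond in the drawn product.

What does the product look like? It is `COB(OC)[C:3]1=[CH:8][C@H:6](C)[N:7]=[N:5]1`, and it holds a ring of five atoms: C3, C8, C6, N7 and N5. No ring atom has a formal charge. The double bonds of this ring are C3-C8 and N7-N5.

Where do the groups stand in that ring? C3 keeps the boron group and is bonded to N5 and C8. C8 keeps its hydrogen and lies between C3 and C6. C6 keeps its methyl group and its hydrogen, and it is drawn with one defined configuration, as a stereocentre bonded to N7 and C8. N5 and N7 carry no group.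

What do the reacting atoms form at the saddle point? There C6, N7, N5, C3 and C8 form a ring of five atoms.

At B3LYP-D3(BJ)/def2-SVP in the gas phase: electronic energies, counted from the complex of the two partners; a bond's progress is the share made of its change in Wiberg bond order between the path's two ends. 11.5 kcal/mol is the barrier, -46.5 kcal/mol the reaction energy. At the saddle point C6-C8 measures 2.13 Å (bond order 0.35) and N5-C3 measures 2.56 Å (bond order 0.18).

On the mean the two forming bonds have come 25% of their way at the saddle point; the 233 steps of its class computed alike show a median of 27%, eight of ten between 23% and 30%: this step lies inside that span. Up to a reaction energy of -44.0 kcal/mol, their median, these steps make up the more downhill half, with saddle points at a median of 25%; the other half at 28%: in this class the bonds have come less far at the saddle points of the more downhill steps; this step is of the more downhill half. Its class beside two others computed alike, in the order of their median reaction energies; each gives that median and the median of how far the bonds have come at the saddle points: this step's own class, 233 steps: -44.0 kcal/mol, 27%; 97 steps of the kind a transfer of two hydrogens from an amine borane to a carbonyl group: -15.3 kcal/mol, 38%; 143 steps of the kind a [2+2] cycloreversion of a beta-lactone to a ketene and a carbonyl compound: +25.4 kcal/mol, 62%. Eight of ten or more of the steps of this step's class keep within 4 points of its median; allow for as much on a next step of the class; less far the more downhill that next step is.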